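`CO/[CH:7]=[CH:9]/[CH:2]=[CH2:3].O=[N+]([O-])[C:5]#[C:6]C(F)(F)F>>CO[C@@H:7]1[CH:9]=[CH:2][CH2:3][C:6](C(F)(F)F)=[C:5]1[N+](=O)[O-]`

`CC/[CH:7]=[CH:9]/[CH:2]=[CH2:3].O=[N+]([O-])[C:5]#[C:6]C(F)(F)F>>CC[C@@H:7]1[CH:9]=[CH:2][CH2:3][C:6](C(F)(F)F)=[C:5]1[N+](=O)[O-]`

Taken from left to right as drawn, each of the two reactions is a Diels-Alder reaction with an alkyne as the dienophile.

The single change between the two structures is the group on C7: a methoxy group, bonded through its oxygen, in the methoxy member and an ethyl group, bonded through its methylene carbon, in the ethyl member. The left-hand side of each reaction holds two separate molecules. One is an open chain of four carbons, C3, C2, C9 and C7, with double bonds at C3-C2 and C9-C7 and a single bond at C2-C9. The other is an alkyne with a triple bond at C6-C5, a trifluoromethyl group on C6 and a nitro group on C5. The right-hand side holds one molecule, a ring of six carbon atoms. Two bonds are new there, C3-C6 and C7-C5, and they close the ring. No bond is drawn as broken; C3-C2 drops to a single bond, C9-C7 drops to a single bond, C2-C9 rises to a double bond, and C6-C5, triple on the left-hand side, is double on the right-hand side. The changed group stands directly on an atom whose bonds change, on both sides: on the left-hand side on C7, an end of the chain and one atom of C9-C7; on the right-hand side on C7 as a ring atom, bonded to C9 and C5 and drawn as a stereocentre.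

Both reaction energies are defined alike: the difference between the separate, relaxed molecules of the two sides, with the left-hand side subtracted; two reaction energies within 1.0 kcal/mol of each other are too close to call; otherwise the more negative one is named as the lower; the four reaction energies are electronic energies, computed at B3LYP-D3(BJ)/def2-SVP; the same structures, those optimised in the gas phase, are used in both media. For the reaction energy in the gas phase the calculation returns -80.6 kcal/mol for the methoxy member and -87.0 kcal/mol for the ethyl member: a difference of 6.4 kcal/mol, and the ethyl member lies lower. In a conductor-like polarizable continuum model of acetonitrile the methoxy member shows a reaction energy of -80.8 kcal/mol, the ethyl member one of -87.3 kcal/mol; the two differ by 6.5 kcal/mol, with the ethyl member the lower. Subtracting the methoxy member's reaction energy from the ethyl member's gives the energy of a formal exchange: the ethyl member's reaction forwards, the methoxy member's backwards. From the gas phase to the conductor-like model of acetonitrile, -0.2 kcal/mol is the shift of the methoxy member's reaction energy and -0.3 kcal/mol that of the ethyl member's; the difference was -6.4 kcal/mol and becomes -6.5 kcal/mol: a change of 0.1 kcal/mol. In this class, where 112 pairs of 157 reactions are counted, one reaction energy shifts by 1.0 kcal/mol and a pair's difference by 0.4 kcal/mol (median sizes); in eight pairs out of ten the difference changes by 0.9 kcal/mol at most; a lower member can be named in the gas phase in 92 pairs: in the conductor-like model of acetonitrile the same member is lower in 84, the other in none, and the call is too close in 8; this pair is one of the pairs counted for the class. For one more pair from the class, carry the difference in the gas phase over unchanged; eight times out of ten the difference in the conductor-like model of acetonitrile lies within 0.9 kcal/mol of that; of the 92 ranked pairs the ranking survives in 84; single reaction energies are shifted at least twice as much, 1.0 kcal/mol against 0.4 kcal/mol in the median; the counts compare one setting with the other and give no verdict on the continuum model. This pair's own difference changes by 0.1 kcal/mol between the two settings, within the rule's 0.9 kcal/mol; the ranking is the same both times: the ethyl member lies lower in the gas phase and in the conductor-like model of acetonitrile.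

How often such an estimate holds was counted on some computed cases of the class; for further cases it may hold less often.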